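`C/[CH:1]=[CH:9]\[N:5]=[NH+:2]/[CH-:7]C`

Student: When somebody quotes a barrier for this ring closure, how far does that number depend on the level it was obtained at?

Tutor: Start with the bonds. C7-C1 forms, and that is the only bond newly made; none is broken outright. Look at the open chain `C/[CH:1]=[CH:9]\[N:5]=[NH+:2]/[CH-:7]C`. C7 is the carbon drawn with the negative charge, and it is attached to N2, which is drawn with the positive charge and carries a hydrogen. N2 is doubly bonded to N5, N5 is singly bonded to C9, and C9 is doubly bonded to C1. C7 and C1 each bear a methyl group. The chain C7, N2, N5, C9, C1 has five atoms, so joining its two ends closes a five-membered ring. In the ring `C[CH:1]1[CH:9]=[N:5][NH:2][CH:7]1C` the formal charges are gone. C1-C9 drops to a single bond, and C9-N5 rises to a double bond. The drawn double bond between the two nitrogens has become single.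

Now to your question. The saddle point and the minima on both sides of it were optimised once, at B3LYP-D3(BJ)/def2-SVP in the gas phase, and every other level is a single point on those structures. The convention is this: what follows is electronic energy at B3LYP-D3(BJ)/def2-SVP in the gas phase wherever nothing else is named, with each barrier counted from the minimum at the reactant end of the path.

What is open, then? What does the dispersion term do to the barrier? What does each of the two triple-zeta levels do to it? And how high is the barrier in each case?

Take the dispersion term to begin with: at B3LYP-D3(BJ)/def2-SVP, in electronic energy, the D3(BJ) dispersion term moves the barrier, counted from the minimum at the reactant end of the path, by 0.8 kcal/mol, which counts as about the same.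

Next comes a change of both the functional and the basis set: set against B3LYP-D3(BJ)/def2-SVP, M06-2X/def2-TZVP//B3LYP-D3(BJ)/def2-SVP raises the barrier, counted from the minimum at the reactant end of the path, by 3.1 kcal/mol, both in electronic energy in the gas phase.

For the remaining level, set against B3LYP-D3(BJ)/def2-SVP, ωB97M-V/def2-TZVP//B3LYP-D3(BJ)/def2-SVP raises the barrier, counted from the minimum at the reactant end of the path, by 2.3 kcal/mol, both in electronic energy in the gas phase.

With the shifts said, here are the barriers themselves for the closure of the ring: keeping the structures of the saddle point and of the minima on both sides as B3LYP-D3(BJ)/def2-SVP gave them, the barrier in electronic energy above the minimum at the reactant end of the path in the gas phase is 30.3 kcal/mol at B3LYP-D3(BJ)/def2-SVP, 29.5 kcal/mol at B3LYP/def2-SVP, 33.4 kcal/mol at M06-2X/def2-TZVP and 32.5 kcal/mol at ωB97M-V/def2-TZVP.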